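`CN(C)C(=O)[C:2]1=[CH:10][C@@H:4]2[CH:7]=[C:3](C)[C@H:6]1[O:1][C:11]2=O`

A dimethylamide group sits on C2 and a methyl group on C3 of the reactant `CN(C)C(=O)[C:2]1=[CH:10][C@@H:4]2[CH:7]=[C:3](C)[C@H:6]1[O:1][C:11]2=O`. Both of these carbons are bonded to C6, a bridgehead that also holds one hydrogen and the ring oxygen O1. The other bridgehead, C4, holds one hydrogen and the carbonyl carbon C11, and its two ring neighbours, C7 and C10, bear one hydrogen each. C7 and C10 carry no substituent beyond that hydrogen. The products as drawn are `CN(C)C(=O)[c:2]1[cH:6][c:3](C)[cH:7][cH:4][cH:10]1` and `O=[C:11]=[O:1]`. The step drawn here, read from left to right, is a retro-Diels-Alder loss of carbon dioxide from the bicyclic adduct of a 2-pyrone and an alkyne. The reactant is a bicyclic lactone. Its six-membered carbocycle runs through C2, C10, C4, C7, C3 and C6 and contains two double bonds, C10-C2 and C7-C3. The two-atom unit of C11 and O1 links C4 and C6 across this carbocycle, and C11 also bears a carbonyl oxygen. Two bonds break in the step: C4-C11, a carbon-carbon bond, and C6-O1, a carbon-oxygen bond. No bond forms between atoms that were apart in the reactant. The unit of C11 and O1 leaves with its carbonyl oxygen as carbon dioxide, and O1-C11 rises to a double bond. At C4 the bond lost is the one to the carbonyl carbon; at C6 it is the one to the ring oxygen. C6 stands between the two substituted ring carbons, C2 and C3, whereas C4 stands between C7 and C10, which carry hydrogen. Neither the dimethylamide group nor the methyl group is bonded directly to an atom of a breaking bond: each sits on a carbon next to C6. Each of C4 and C6 keeps its hydrogen, and no hydrogen moves in the step. The carbocycle stays intact and becomes the benzene ring of the product. In that ring C2 still bears the dimethylamide group and C3 the methyl group, with C6 between them, so the two groups stand meta to each other. How far a bond has come means the share that it has made of its change in Wiberg bond order between the path's two ends; energies are electronic, at B3LYP-D3(BJ)/def2-SVP, in the gas phase, counted from the minimum at the reactant end of the path. 14.8 kcal/mol is the barrier, -50.5 kcal/mol the reaction energy. The saddle point in numbers: C4-C11 1.73 Å (bond order 0.67) and C6-O1 1.94 Å (bond order 0.45). On the mean the two breaking bonds have come 38% of their way at the saddle point; the 372 steps of its class computed alike show a median of 39%, eight of ten between 36% and 41%: this step lies inside that span. Of these steps the half with a reaction energy of -53.4 kcal/mol or under has its saddle points at a median of 39%, the other half at 39%: within a point of each other: in this class the two halves do not part; this step is of the less downhill half. Beside two other classes computed alike, from the most downhill on, each with its median reaction energy and the median of how far the bonds have come at its saddle points: this step's class, 372 steps: -53.4 kcal/mol, 39%; a [2+2] cycloaddition of a ketene with a carbonyl compound to a beta-lactone, 379 steps: -30.4 kcal/mol, 34%; a Nazarov cyclisation, 147 steps: -5.0 kcal/mol, 41%. Of every 100 steps of this step's class 0 have the bond in C4-C11's place further along at the saddle point, 83 the one in C6-O1's place, and in 17 the two are level or no call can be made; in this step C6-O1 is the further along. In this step's class the bonds have come within 3 points of the class's median in eight of ten or more of the steps: so much to allow for on a next step of the class.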